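`C[BH-:1](C)[N+:7](C1CC1)=[CH2:9]>>C[B:1](C)[N:7](C1CC1)[CH3:9]`

`C[BH-:1](C)[N+:7](c1cccc(Cl)c1)=[CH2:9]>>C[B:1](C)[N:7](c1cccc(Cl)c1)[CH3:9]`

As drawn, from left to right, either reaction is a hydride shift from boron to carbon in the Lewis adduct of a borane and an imine.

The cyclopropyl member and the 3-chlorophenyl member share one reacting core. In each, boron B1 bears two methyl groups and the hydrogen H1, and it is bonded to N7. B1 carries a formal negative charge and N7 a formal positive charge, so each reactant is neutral overall. N7 is joined by a double bond to the methylene carbon C9. In both reactions the B1-H1 bond breaks and the H1-C9 bond forms, in the same step, and C9-N7 drops to a single bond.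

The one group that differs is the substituent on N7. In the cyclopropyl member it is a cyclopropyl ring, attached through one ring carbon. In the 3-chlorophenyl member it is a benzene ring, also attached through one ring carbon, with chlorine meta to that carbon. This group sits directly on N7, the atom between B1 and C9, and its own bonds are drawn alike on both sides. In the products, which carry no formal charges, B1 is bonded to its two methyl groups and N7, and C9 is a methyl group on N7. The cyclopropyl member's product is `CB(C)N(C)C1CC1` and the 3-chlorophenyl member's is `CB(C)N(C)c1cccc(Cl)c1`.

The energies at both levels rest on the geometries optimised at B3LYP-D3(BJ)/def2-SVP; either member's barrier starts from the reactant at its lowest located minimum; all barriers here are electronic energies in the gas phase; gaps of 1.0 kcal/mol or less are left uncalled.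

The cyclopropyl member's barrier stands at 27.6 kcal/mol and the 3-chlorophenyl member's at 25.3 kcal/mol at M06-2X/def2-TZVP, a gap of 2.3 kcal/mol with the 3-chlorophenyl member as the lower.

For the cyclopropyl member the barrier at ωB97M-V/def2-TZVP is 27.0 kcal/mol, for the 3-chlorophenyl member it is 24.9 kcal/mol; the gap is 2.1 kcal/mol, and the lower barrier is the 3-chlorophenyl member's.

The cyclopropyl member's barrier moves by -0.6 kcal/mol from M06-2X/def2-TZVP to ωB97M-V/def2-TZVP, the 3-chlorophenyl member's by -0.4 kcal/mol; the gap between the two, counted as the 3-chlorophenyl member's barrier less the cyclopropyl member's, changes from -2.3 kcal/mol to -2.1 kcal/mol, by 0.2 kcal/mol.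

For the 115 pairs counted in this class, which 80 reactions make up, barriers move by 0.5 kcal/mol in the median, gaps by 0.4 kcal/mol, each taken without its sign; in eight of ten pairs the gap moves by 0.8 kcal/mol at most; of the 73 pairs whose gap is called at M06-2X/def2-TZVP, the order at ωB97M-V/def2-TZVP is the same in 70, the reverse in none and too close to call in 3; this pair is among those counted.

If a further pair of this class is in question, the gap at ωB97M-V/def2-TZVP is estimated as the gap at M06-2X/def2-TZVP, plus or minus 0.8 kcal/mol in eight cases of ten; against a gap's 0.4 kcal/mol, a barrier's own median move is 0.5 kcal/mol: more, but not twice as much; how true either level is lies outside these numbers.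

This pair's own move of the gap, 0.2 kcal/mol, lies within the 0.8 kcal/mol that covers eight cases of ten; the pair's order holds: the 3-chlorophenyl member has the lower barrier at M06-2X/def2-TZVP and at ωB97M-V/def2-TZVP.

How often such an estimate holds was counted on some computed cases of the class; for further cases it may hold less often.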